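Student: I have seen several barriers quoted for one and the same saddle point; what does "the barrier" actually mean?

Tutor: Begin with the bonds in `FC(F)[C:5]#[N+:8][S-:2].CO[C:7]1=[CH:4]CCC1=O>>CO[C@:7]12C(=O)CC[C@H:4]1[S:2][N:8]=[C:5]2C(F)F`: C5-C7 and S2-C4 are the two that form, the triple bond C5-N8 drops to a double bond, and the double bond C7-C4 drops to a single bond. Now read the partners one at a time. In the open-chain molecule, C5 carries the difluoromethyl group and is joined to N8, which bears the positive formal charge, and N8 in turn holds S2, which bears the negative one. In the ring partner, C7 carries the methoxy group and stands next to the ketone carbon, while C4 carries one hydrogen. C5 and S2 are the ends of a three-atom chain, and C7 and C4 are the ends of the double bond, so each end finds a partner and a ring closes. The product holds a new five-membered ring with sulfur and nitrogen in it, fused to the original carbon ring, and it carries no formal charges.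

The step drawn here, read from left to right, is a 1,3-dipolar cycloaddition of a nitrile sulfide to an alkene.

Some questions stay open. How high is the saddle point above the starting molecules? How far does that number move when the energy is taken by another method on the same geometries? What does a continuum solvent do to it? And where does the step end?

Each answer belongs to a stated setting, so the setting comes ahead of the number. The level is ωB97M-V/def2-TZVP//B3LYP-D3(BJ)/def2-SVP in the gas phase and the energies are given in electronic energy, unless something else is named; a barrier is counted from the separated molecules. The climb to the saddle point comes out as a barrier in electronic energy above the separated molecules at ωB97M-V/def2-TZVP//B3LYP-D3(BJ)/def2-SVP in the gas phase that comes to 8.1 kcal/mol.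

Now hold the geometries still and change only the method behind the energy. With the saddle point and the minima on both sides kept as optimised at B3LYP-D3(BJ)/def2-SVP, the barrier in electronic energy above the separated molecules in the gas phase comes to 2.1 kcal/mol at B3LYP-D3(BJ)/def2-SVP, 2.2 kcal/mol at B3LYP-D3(BJ)/6-31G(d), 6.9 kcal/mol at M06-2X/6-31G(d), 5.6 kcal/mol at PBE0-D3(BJ)/def2-TZVP and 8.1 kcal/mol at ωB97M-V/def2-TZVP.

Each of those numbers can be read against the method that made the geometries. Staying with that functional, set against B3LYP-D3(BJ)/def2-SVP, B3LYP-D3(BJ)/6-31G(d)//B3LYP-D3(BJ)/def2-SVP moves the barrier, counted from the separated molecules, by 0.1 kcal/mol, which counts as about the same, both in electronic energy in the gas phase. For a different functional, set against B3LYP-D3(BJ)/def2-SVP, M06-2X/6-31G(d)//B3LYP-D3(BJ)/def2-SVP raises the barrier, counted from the separated molecules, by 4.8 kcal/mol, both in electronic energy in the gas phase. For a third functional, set against B3LYP-D3(BJ)/def2-SVP, PBE0-D3(BJ)/def2-TZVP//B3LYP-D3(BJ)/def2-SVP raises the barrier, counted from the separated molecules, by 3.5 kcal/mol, both in electronic energy in the gas phase.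

Solvent comes last. With the first model, going from the gas phase to a conductor-like polarizable continuum model of acetonitrile at B3LYP-D3(BJ)/def2-SVP, in electronic energy, raises the barrier, counted from the separated molecules, by 5.3 kcal/mol. With the second, going from the gas phase to the SMD (solvation model based on density) continuum model of acetonitrile at B3LYP-D3(BJ)/def2-SVP, in electronic energy, raises the barrier, counted from the separated molecules, by 6.3 kcal/mol. Then comes the other solvent, again with the first model: going from the gas phase to a conductor-like polarizable continuum model of toluene at B3LYP-D3(BJ)/def2-SVP, in electronic energy, raises the barrier, counted from the separated molecules, by 2.7 kcal/mol. With its second model, going from the gas phase to the SMD (solvation model based on density) continuum model of toluene at B3LYP-D3(BJ)/def2-SVP, in electronic energy, raises the barrier, counted from the separated molecules, by 4.4 kcal/mol.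

That leaves the end of the path. The step gives a reaction energy in electronic energy between the minima at the two ends of the path at B3LYP-D3(BJ)/def2-SVP in the gas phase that comes to -26.7 kcal/mol. It ends on a reaction energy in electronic energy between the minima at the two ends of the path at ωB97M-V/def2-TZVP//B3LYP-D3(BJ)/def2-SVP in the gas phase that comes to -38.5 kcal/mol.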